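Let us begin with what the forecaster could see, and what it could not. It had the two drawn structures, the list of the bonds that change, the level and the medium. It had no number from the calculation. You have the same drawings in front of you: the open-chain reactant `C[CH2:9]C(O)[N:6]=[O:2]` and the ring product `C[C@@H:9]1[C@H](O)[N@H+:6]1[O-:2]`.

What do the drawings alone tell you? C9 is a carbon of the chain that carries a methyl group and the hydrogen H9. One carbon further on stands the carbon with the hydroxyl group, and it bears the nitroso group, N6 doubly bonded to O2. In the product the former H9 sits on N6. C9-H9 breaks, N6-H9 forms, and C9-N6 closes. The product ring is three-membered, made of C9, the hydroxyl-bearing carbon and N6. The nitrogen is drawn with a positive formal charge and O2 with a negative one, and N6-O2 drops to a single bond.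

How did the forecaster get from there to numbers? The forecaster reasoned that a small ring with separated charges should be much less stable than the open chain. It expected the transition state to look like the product on that account. The forecaster pictured the hydrogen crossing at a very acute angle, and it thought that the carbon-nitrogen bond would have to form while the nitrogen-oxygen double bond was still giving way. The forecaster judged that the hydroxyl and methyl groups would give only weak help. From all this it expected a very high barrier. For the geometry it expected a considerably stretched carbon-hydrogen bond, and it thought that the new carbon-nitrogen bond would be advanced yet still longer than a normal single bond.

Now to the calculation, beginning with geometry. Where does H9 start? The reactant end has C9-H9 at 1.10 Å at the reactant end of the path. The optimised saddle point has C9-H9 at 1.60 Å at the transition state. The forecast of 1.47 Å for C9-H9 was 0.13 Å too short, which counts as a hit.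

And the ring-closing contact? In the same structure you find C9-N6 at 2.14 Å. On this distance, the forecast of 1.85 Å for C9-N6 was 0.29 Å too short. For scale, the finished ring has C9-N6 at 1.52 Å at the product end of the path.

Which motion carries the molecule over the top? The saddle point has a single imaginary frequency of 1198i cm-1. Within that mode, C9-H9 makes up 69% of the stretching of the three forming and breaking bonds in the imaginary mode, and C9-N6 makes up 0% of the stretching of the three forming and breaking bonds in the imaginary mode.

How far has each bond come? A word on terms: by bond order is meant the Wiberg bond order in the IAO basis, by charge the IAO charge, at B3LYP-D3(BJ)/def2-SVP. For the hydrogen, C9-H9 stands at 72% of its change in bond order at the transition state, and N6-H9 stands at 72% of its change in bond order. For the ring closure, C9-N6 stands at 37% of its change in bond order. As for the sequence, along the path C9-N6 lags behind C9-H9, and the path runs in two stages through a single transition state, with no minimum between them. Over the set, on average the three forming and breaking bonds stand at 61% of their change in bond order at the transition state. On the place of the saddle point along the path, the blind forecast that the transition state would be late holds: the transition state is late.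

That leaves the energies, and you need the convention for them: the level is ωB97M-V/def2-TZVP//B3LYP-D3(BJ)/def2-SVP in the gas phase and the energies are given in electronic energy, unless something else is named; a barrier is counted from the minimum at the reactant end of the path. The two ends of the path are separated by a 29.0 kcal/mol reaction energy in electronic energy between the minima at the two ends of the path at ωB97M-V/def2-TZVP//B3LYP-D3(BJ)/def2-SVP in the gas phase. How high is the climb? The computed answer is a 51.8 kcal/mol barrier in electronic energy above the minimum at the reactant end of the path at ωB97M-V/def2-TZVP//B3LYP-D3(BJ)/def2-SVP in the gas phase. The blind forecast of 72.0 kcal/mol for the barrier in electronic energy above the minimum at the reactant end of the path at ωB97M-V/def2-TZVP//B3LYP-D3(BJ)/def2-SVP in the gas phase was 20.2 kcal/mol too high.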